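What could the forecaster see, and what not? It saw the reaction as drawn, with the bonds that change, the level and the medium: `[H]/N=[C:8](C)\[C:2](C)=N\[H].C[NH:3]N>>[H]/N=[C:2](\C)[N:3](C)N.[H]/N=[CH:8]/C`. It saw no energy, no length and no charge. Partner A is `C[NH:3]N`, which bears N3 and H3, and partner B is `[H]/N=[C:8](C)\[C:2](C)=N\[H]`, which bears C2 and C8. Partner A carries a methyl group, an amino group and H3 on N3. In partner B a single bond joins C2 to C8, and each of these carbons carries a methyl group and an imine nitrogen. Comparing the two sides of the arrow, N3-C2 and H3-C8 form, and N3-H3 and C8-C2 break. The reacting atoms N3, H3, C8 and C2 make up a ring of four atoms at the transition state.

The forecaster reasoned that the four centres would trade bonds through a single cyclic array. It thought that H3 would have to travel on a bent trajectory between N3 and C8. It reasoned that N3 would be drawn toward C2 and that the arriving hydrogen would cap a carbanion-like C8. It expected the imine and methyl groups to help only modestly. The forecaster concluded that the demands of the cyclic array would set the height of the barrier. It expected N3-C2 to be substantially formed at the saddle point and H3 to stand close to C8 already. The forecaster pictured a transition state on the late side of the path.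

What has to be known to test any of this? The positions of the atoms at the saddle point come before everything else, and the new bond from nitrogen to carbon is the natural place to begin. The optimised structures have N3-C2 measuring 1.38 Å at the product end of the path and N3-C2 measuring 1.53 Å at the transition state. The forecast of 1.85 Å for N3-C2 was 0.32 Å too long.

And how close has the migrating hydrogen come to its new carbon? The computed path has H3-C8 measuring 1.11 Å at the product end of the path and H3-C8 measuring 1.83 Å at the transition state. The forecast of 1.45 Å for H3-C8 was 0.38 Å too short.

That leaves the two bonds that break. The path opens with N3-H3 measuring 1.02 Å at the reactant end of the path and C8-C2 measuring 1.52 Å. Next come N3-H3 measuring 1.10 Å at the transition state and C8-C2 measuring 2.40 Å.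

Do lengths alone tell how far each bond has come? A second measure is needed here. Bond orders are Wiberg bond orders in the IAO basis and charges are IAO charges, at B3LYP-D3(BJ)/def2-SVP. The bond order of H3-C8 at the transition state, 0.17, is smaller than that of N3-C2, 0.85. The bond order of C8-C2 at the transition state, 0.22, is smaller than that of N3-H3, 0.66. Set against the full change of each bond, N3-C2 stands at 71% of its change in bond order at the transition state, and C8-C2 stands at 78% of its change in bond order. For the other pair, H3-C8 stands at 18% of its change in bond order, and N3-H3 stands at 28% of its change in bond order. Over all four, the four forming and breaking bonds have made 49% of their change in bond order on average. The blind forecast that the transition state would be late does not hold: the transition state is central.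

What of the sequence? Along the path the bonds change in one stage. Within it, along the path N3-C2 changes before H3-C8, and along the path N3-H3 and H3-C8 change together.

Where does the charge go meanwhile? A charge means something only beside its starting value, so each atom needs a pair. The calculation pairs -0.30 e on N3 at the reactant end of the path with -0.02 e on N3 at the transition state. At the other end of the ring stand 0.17 e on C8 at the reactant end of the path and -0.18 e on C8 at the transition state. Between the molecules, partner A has given up 0.48 e of charge at the transition state, and partner B has taken up 0.48 e of charge at the transition state.

Only now can the energies be asked about. Unless something else is named, an energy here is an electronic energy at ωB97M-V/def2-TZVP on geometries from B3LYP-D3(BJ)/def2-SVP in the gas phase, and a barrier is counted from the complex of the two partners. What separates the two ends of the path? The calculation gives a reaction energy of -4.1 kcal/mol in electronic energy between the minima at the two ends of the path at ωB97M-V/def2-TZVP//B3LYP-D3(BJ)/def2-SVP in the gas phase.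

What does it cost to bring the partners into the geometry of the saddle point, and what is returned by their contact? Here the 11.5 kcal/mol of electronic energy to distort partner A, the 94.6 kcal/mol of electronic energy to distort partner B and the electronic interaction energy of -44.0 kcal/mol between them add up to the barrier of 62.1 kcal/mol in electronic energy above the separated molecules at B3LYP-D3(BJ)/def2-SVP in the gas phase.

One question remains: how high is the step from the complex? The answer is a barrier of 71.9 kcal/mol in electronic energy above the complex of the two partners at ωB97M-V/def2-TZVP//B3LYP-D3(BJ)/def2-SVP in the gas phase. The blind forecast of 52.0 kcal/mol for the barrier in electronic energy above the complex of the two partners at ωB97M-V/def2-TZVP//B3LYP-D3(BJ)/def2-SVP in the gas phase was 19.9 kcal/mol too low.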